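`C[N:8]=[O:6].C/C=[CH:9]\[NH2:2]`

Four atoms make up the ring in which everything happens at the saddle point: N8, O6, C9 and N2. The two molecules that bring them in are `C[N:8]=[O:6]` and `C/C=[CH:9]\[NH2:2]`. The nitroso compound supplies N8 and O6, joined by a double bond, with a methyl group on N8. The enamine supplies C9, an alkene carbon, and the amino nitrogen N2 attached to it. The product is `C/C=[CH:9]\[O:6][N:8](C)[NH2:2]`.

Reading the drawings side by side, the bookkeeping is simple. N8-N2 forms, and C9-O6 forms. N2-C9 breaks, and N8-O6 drops to a single bond. The amino group leaves its carbon and ends up on the nitroso nitrogen, while the oxygen takes the vacated place on C9. The carbon-carbon double bond next to C9 is drawn the same on both sides, with the same geometry. All of this is one step, with one saddle point between the pair of reactants and the product.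

The structures of that saddle point and of the minima around it were optimised at B3LYP-D3(BJ)/def2-SVP. Two things are open for somebody who wants to quote a number. How high is the barrier of this swap? And what does the number become when other levels are applied to the same set of structures?

A word on conventions comes before any figure: energies are given in electronic energy at B3LYP-D3(BJ)/def2-SVP in the gas phase, unless something else is named, and a barrier is counted from the separated molecules. For the step as optimised, the result is a 58.7 kcal/mol barrier in electronic energy above the separated molecules at B3LYP-D3(BJ)/def2-SVP in the gas phase.

The nearest relative among the levels is the one that leaves out the dispersion correction, and it yields a 63.1 kcal/mol barrier in electronic energy above the separated molecules at B3LYP/def2-SVP//B3LYP-D3(BJ)/def2-SVP in the gas phase. Put as a difference, at B3LYP-D3(BJ)/def2-SVP, in electronic energy, the D3(BJ) dispersion term lowers the barrier, counted from the separated molecules, by 4.4 kcal/mol.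

Next in line are the two levels with the triple-zeta basis set. One of them returns a 59.5 kcal/mol barrier in electronic energy above the separated molecules at M06-2X/def2-TZVP//B3LYP-D3(BJ)/def2-SVP in the gas phase. Set against the starting value, going from B3LYP-D3(BJ)/def2-SVP to M06-2X/def2-TZVP//B3LYP-D3(BJ)/def2-SVP, in electronic energy in the gas phase, moves the barrier, counted from the separated molecules, by 0.9 kcal/mol, which counts as about the same.

The remaining level comes out with a 59.4 kcal/mol barrier in electronic energy above the separated molecules at ωB97M-V/def2-TZVP//B3LYP-D3(BJ)/def2-SVP in the gas phase. Here, going from B3LYP-D3(BJ)/def2-SVP to ωB97M-V/def2-TZVP//B3LYP-D3(BJ)/def2-SVP, in electronic energy in the gas phase, moves the barrier, counted from the separated molecules, by 0.7 kcal/mol, which counts as about the same.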